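`C[Si:4](C)(C)[N:7]1C[C@@H](C(F)(F)F)[C:5]1=[O:3]`

In the reactant, a trimethylsilyl group sits on the ring nitrogen N7, and the carbonyl carbon C5 next to it bears the oxygen O3 through a double bond. The reaction as drawn is `C[Si:4](C)(C)[N:7]1C[C@@H](C(F)(F)F)[C:5]1=[O:3]>>C[Si:4](C)(C)[O:3][C:5]1=[N:7]C[C@H]1C(F)(F)F`. As drawn, from left to right, this step is a 1,3-shift of a silyl group from nitrogen to oxygen. The reactant contains a four-membered ring made up of N7, C5, a methine carbon and a methylene carbon. N7 has three neighbours in this structure: Si4, C5 and the methylene carbon. C5 also has three neighbours: N7, O3 and the methine carbon. That methine carbon carries a trifluoromethyl group and one hydrogen, and it is a stereocentre. Si4 bears three methyl groups, which remain on it in the product. O3 is terminal in the reactant, with C5 as its sole neighbour. N7 and O3 are not bonded to each other, and C5 stands between them. Reactant and product are isomers, and every atom is formally uncharged on both sides. Four bonds change between the two structures. Si4-O3 forms and Si4-N7 breaks. N7-C5 rises to a double bond, and C5-O3 drops to a single bond. The product retains the four-membered ring, which now contains a carbon-nitrogen double bond. C5 bears a trimethylsilyloxy group, and N7 carries no silicon and has two neighbours. None of the bonds at the stereocentre changes, and the trifluoromethyl group stays on the same ring carbon. Both barriers count from the reactant at its lowest located minimum, at B3LYP-D3(BJ)/def2-SVP in the gas phase, with geometries and harmonic frequencies of that level; in this class one molecule passes through the saddle point. The energy that vibrations keep at absolute zero, the zero-point energy, differs between starting point and saddle point: that difference is added. A correction of -0.5 kcal/mol leads from 39.5 kcal/mol in electronic energy to 39.0 kcal/mol with zero-point energy. In the 104 reactions counted for this class the median correction is -0.5 kcal/mol, four in five from -0.8 kcal/mol to -0.3 kcal/mol. Among these reactions a correction of -0.5 kcal/mol brought the electronic barrier to the one with zero-point energy, within a margin of 0.3 kcal/mol, in at least four cases in five. For this reaction the median correction gives 39.0 kcal/mol, the computed barrier 39.0 kcal/mol: a gap of 0.0 kcal/mol, inside the margin.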